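`Br[c:9]1[n:6][n:7][cH:1][n:3][n:4]1.CO[C:11]#[CH:10]>>CO[C:11]1=[CH:10][C@@H:1]2[N:7]=[N:6][C@@:9]1(Br)[N:4]=[N:3]2`

`COC(=O)C[c:9]1[n:6][n:7][cH:1][n:3][n:4]1.CO[C:11]#[CH:10]>>COC(=O)C[C@@:9]12[N:6]=[N:7][C@@H:1]([N:3]=[N:4]1)[CH:10]=[C:11]2OC`

The two reactions shown share their class: either one, taken from left to right as drawn, is a Diels-Alder reaction of an azine with an alkyne.

A single group separates the two reactions: the bromo member has a bromine atom on C9, and the (methoxycarbonyl)methyl member has a (methoxycarbonyl)methyl group there, bound through its methylene carbon. In both members the left-hand side holds two molecules. One is a six-membered ring of C9, N6, N7, C1, N3 and N4, with a hydrogen on C1. The other is an alkyne with a methoxy group on C11 and a hydrogen on C10. The right-hand side holds one molecule, in which C1 and C9 are linked by three bridges of two atoms each: N7 and N6, N3 and N4, C10 and C11. Two bonds form, C9-C11 and C1-C10. No bond breaks outright. C11-C10 is a triple bond on the left-hand side and a double bond on the right-hand side. C9-N4, C9-N6, N3-C1 and N7-C1 each drop to a single bond, while N4-N3 and N6-N7 each rise to a double bond. The changed group stands on C9 on both sides, directly on an atom whose bonds change: C9 is an end of the new bond C9-C11 and of the ring bonds C9-N4 and C9-N6. In the (methoxycarbonyl)methyl member the ester carbon is bonded to the methylene carbon, two bonds from C9.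

Reaction energies are ranked with their signs, the more negative being the lower, and not ranked at 1.0 kcal/mol or less apart; the four numbers rest on the structures optimised in the gas phase; right-hand side less left-hand side, taken between the separate, relaxed molecules of the two sides: that is either member's reaction energy; only the medium changes; the reaction energies stay electronic and at B3LYP-D3(BJ)/def2-SVP.

Taken in the gas phase, the reaction energy is -46.9 kcal/mol in the bromo member's case and -49.1 kcal/mol in the (methoxycarbonyl)methyl member's; the (methoxycarbonyl)methyl member's reaction energy is the lower of the two, by 2.2 kcal/mol.

For the reaction energy in a conductor-like polarizable continuum model of toluene the calculation returns -45.3 kcal/mol for the bromo member and -47.2 kcal/mol for the (methoxycarbonyl)methyl member; the (methoxycarbonyl)methyl member's reaction energy is the lower of the two, by 1.9 kcal/mol.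

The difference, the (methoxycarbonyl)methyl member's reaction energy less the bromo member's, is itself a reaction energy: that of a formal exchange, the (methoxycarbonyl)methyl member's reaction run forwards and the bromo member's run backwards.

Putting the conductor-like model of toluene in place of the gas phase shifts the bromo member's reaction energy by +1.6 kcal/mol and the (methoxycarbonyl)methyl member's by +1.9 kcal/mol; the difference between the two changes by 0.3 kcal/mol, from -2.2 kcal/mol to -1.9 kcal/mol.

Within the class (100 counted pairs from 84 reactions), one reaction energy shifts by 1.9 kcal/mol and a pair's difference by 0.2 kcal/mol (median sizes); in eight pairs out of ten the difference changes by 0.4 kcal/mol at most; a lower member can be named in the gas phase in 82 pairs: in the conductor-like model of toluene the same member is lower in 78, the other in none, and the call is too close in 4; this pair was itself counted for the class.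

Given a further pair from this class, take the difference in the conductor-like model of toluene to be its value in the gas phase: within 0.4 kcal/mol of that value eight times out of ten; of the 82 ranked pairs the ranking survives in 78; for a single reaction energy the median shift is 1.9 kcal/mol: at least twice a difference's 0.2 kcal/mol; the counts compare one setting with the other and give no verdict on the continuum model.

In this pair the difference changes by 0.3 kcal/mol, within the rule's 0.4 kcal/mol; the (methoxycarbonyl)methyl member stays the lower member, in the gas phase and in the conductor-like model of toluene.

How often such an estimate holds was counted on some computed cases of the class; for further cases it may hold less often.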